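We start at the board with the reaction as drawn: `CC(=O)N[C@@]1(C)C[C@@H:6]2[N:4]=[N:9][C@@:5]1(C)[N:7]=[N:1]2>>CC(=O)N[C@@]1(C)C[CH:6]=[N:4][N:9]=[C:5]1C.[N:1]#[N:7]`. C5 is a bridgehead carbon carrying a methyl group, and its neighbour in the carbon bridge is a quaternary ring carbon with a second methyl group and an acetamido group. C6, the other bridgehead, carries one hydrogen and a ring methylene group. Two nitrogen bridges join these bridgeheads, each drawn with a nitrogen-nitrogen double bond: N4 and N9 in one, N1 and N7 in the other.

As drawn, from left to right, this step is a retro-Diels-Alder loss of dinitrogen from the bicyclic adduct of an azine and an alkene.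

Reading the two sides against each other, C5-N7 breaks and N1-C6 breaks, and N1 and N7 leave as `N#N`. C5-N9 rises to a double bond, C6-N4 rises to a double bond, and N4-N9 drops to a single bond. What stays behind is `CC(=O)N[C@@]1(C)CC=NN=C1C`, a six-membered ring.

So we have two questions for the board. How high is the barrier to this loss, and how far does that number differ from level to level for this one saddle point?

The saddle point and the minima on both sides are optimised at B3LYP-D3(BJ)/def2-SVP, and every other level is a single point on those geometries. The level is B3LYP-D3(BJ)/def2-SVP in the gas phase and the energies are given in electronic energy, unless something else is named; a barrier is counted from the reactant at its lowest located minimum. Our starting number is a 9.8 kcal/mol barrier in electronic energy above the reactant at its lowest located minimum at B3LYP-D3(BJ)/def2-SVP in the gas phase.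

The first single point brings a 13.4 kcal/mol barrier in electronic energy above the reactant at its lowest located minimum at PBE0-D3(BJ)/def2-SVP//B3LYP-D3(BJ)/def2-SVP in the gas phase. With that functional kept and another basis set, we read a 12.5 kcal/mol barrier in electronic energy above the reactant at its lowest located minimum at PBE0-D3(BJ)/def2-TZVP//B3LYP-D3(BJ)/def2-SVP in the gas phase. With that basis set kept and another functional, the calculation has a 12.8 kcal/mol barrier in electronic energy above the reactant at its lowest located minimum at ωB97M-V/def2-TZVP//B3LYP-D3(BJ)/def2-SVP in the gas phase. Another functional with another basis set again brings a 13.2 kcal/mol barrier in electronic energy above the reactant at its lowest located minimum at ωB97X-D/6-311+G(d,p)//B3LYP-D3(BJ)/def2-SVP in the gas phase.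

Now the reaction energies. We begin with a -32.8 kcal/mol reaction energy in electronic energy between the separate, relaxed molecules of the two sides at B3LYP-D3(BJ)/def2-SVP in the gas phase. Next on the board goes a -24.6 kcal/mol reaction energy in electronic energy between the separate, relaxed molecules of the two sides at PBE0-D3(BJ)/def2-SVP//B3LYP-D3(BJ)/def2-SVP in the gas phase. Then we write a -28.2 kcal/mol reaction energy in electronic energy between the separate, relaxed molecules of the two sides at PBE0-D3(BJ)/def2-TZVP//B3LYP-D3(BJ)/def2-SVP in the gas phase. The fourth entry is a -36.1 kcal/mol reaction energy in electronic energy between the separate, relaxed molecules of the two sides at ωB97M-V/def2-TZVP//B3LYP-D3(BJ)/def2-SVP in the gas phase. The fifth entry is a -34.8 kcal/mol reaction energy in electronic energy between the separate, relaxed molecules of the two sides at ωB97X-D/6-311+G(d,p)//B3LYP-D3(BJ)/def2-SVP in the gas phase.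

Back to the barrier, and we set each single point against the geometry's own level, in the same order. To begin, in electronic energy in the gas phase, the change from B3LYP-D3(BJ)/def2-SVP to PBE0-D3(BJ)/def2-SVP//B3LYP-D3(BJ)/def2-SVP raises the barrier, counted from the reactant at its lowest located minimum, by 3.6 kcal/mol. Next, in electronic energy in the gas phase, the change from B3LYP-D3(BJ)/def2-SVP to PBE0-D3(BJ)/def2-TZVP//B3LYP-D3(BJ)/def2-SVP raises the barrier, counted from the reactant at its lowest located minimum, by 2.7 kcal/mol. Then, in electronic energy in the gas phase, the change from B3LYP-D3(BJ)/def2-SVP to ωB97M-V/def2-TZVP//B3LYP-D3(BJ)/def2-SVP raises the barrier, counted from the reactant at its lowest located minimum, by 3.0 kcal/mol. And for the final entry, in electronic energy in the gas phase, the change from B3LYP-D3(BJ)/def2-SVP to ωB97X-D/6-311+G(d,p)//B3LYP-D3(BJ)/def2-SVP raises the barrier, counted from the reactant at its lowest located minimum, by 3.4 kcal/mol.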